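The bonds to be made in `[cH:10]1[cH:8][n:6][n:3][cH:4][n:2]1.CC(C)C(=O)[CH:7]=[CH2:5]>>CC(C)C(=O)[C@@H:7]1[C@H:8]2[CH:10]=[N:2][C@H:4]([N:3]=[N:6]2)[CH2:5]1` are two: C8-C7 and C4-C5 form. Nothing has to break outright: the seven other changes are changes of bond order. The reactant `[cH:10]1[cH:8][n:6][n:3][cH:4][n:2]1` is a triazine, a six-membered ring that runs C10, C8, N6, N3, C4, N2 and back to C10. C8 and C4 stand opposite each other in this ring: N6 and N3 lie between them on one side, C10 and N2 on the other. The second reactant, `[CH2:5]=[CH:7]C(=O)C(C)C`, is a vinyl ketone: its double bond C7-C5 has C7 attached to the carbonyl carbon and C5 as a methylene end. C7 joins C8 and C5 joins C4, so the two ends of one double bond span the ring across its opposite atoms. The product `CC(C)C(=O)[C@H:7]1[CH2:5][C@@H:4]2[N:2]=[CH:10][C@H:8]1[N:6]=[N:3]2` has C8 and C4 as bridgeheads, linked by three two-atom bridges: N6-N3, C10-N2 and C7-C5. In the product C8 carries single bonds to C7, C10, N6 and a hydrogen, and C4 carries single bonds to C5, N2, N3 and a hydrogen. Of the old ring's six bonds, two end up double, N6-N3 and C10-N2, and the other four, all of them meeting C8 or C4, end up single. Each pair of bridges makes a six-membered ring with C8 and C4, and two of these rings are new: the two that contain C7 and C5. No fragment leaves in this step: the product holds every atom of both reactants, the ring nitrogens N6 and N3 among them. The isopropyl ketone group stays attached to C7, and none of its bonds changes. Both new bonds belong to the same step, and at the saddle point of that step the ketone's carbonyl group is s-trans to the reacting double bond C7-C5.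

No structure was relaxed in a solvent: each number there rests on single points at the gas-phase geometries and is set against the gas phase; energies are electronic, at B3LYP-D3(BJ)/def2-SVP, the barrier counted from the complex of the two partners; 0.5 kcal/mol or less counts as about the same. For this step the calculation finds a barrier of 21.2 kcal/mol in the gas phase. The atoms C7 and C5 enter the step as the two ends of one double bond. Acetonitrile lowers the barrier by 0.8 kcal/mol in the conductor-like model and lowers it by 0.1 kcal/mol in SMD: the second counts as about the same as in the gas phase. Of the three bridges of the product, C7-C5 is the one that comes from the vinyl ketone. Toluene lowers the barrier by 0.4 kcal/mol in the conductor-like model and raises it by 0.8 kcal/mol in SMD: the first counts as about the same as in the gas phase. In the conductor-like model the barrier comes out about the same in acetonitrile and in toluene: 0.4 kcal/mol apart. The charges are IAO charges. The labelled atoms are, as drawn, the six ring atoms C10, C8, N6, N3, C4 and N2 and the two alkene carbons C7 and C5; at them C8-C7 and C4-C5 form, C7-C5, C8-N6, N3-C4, C10-C8 and C4-N2 each drop to a single bond, and N6-N3 and C10-N2 each rise to a double bond. The labelled atoms bear about as much charge, whatever its sign, at the transition state as at the reactant end of the path. In every 100 steps computed alike whose labelled atoms bear about as much charge, signs aside, at the transition state, acetonitrile in the conductor-like model lowers the barrier in 51, raises it in 16 and leaves it about the same in 33: this step belongs to the 51 with the lower barrier; in SMD acetonitrile leaves this step's barrier about the same.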